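`[cH:9]1[c:1](-[n:5]2/[c:2](=[N:6]/C(=O)c3ccc(cc3)OC)sc[c:10]2[CH3:7])[c:3]([Cl:4])cc(Cl)c1Cl`

Two rings form the core of this molecule: a five-membered ring holding sulfur and N5, and a six-membered aromatic ring carrying chlorine atoms, joined by the single bond N5-C1. C2 of the five-membered ring also bears N6, which carries an acyl group ending in a methoxy-substituted benzene ring.

`[cH:9]1[c:1](-[n:5]2/[c:2](=[N:6]/C(=O)c3ccc(cc3)OC)sc[c:10]2[CH3:7])[c:3]([Cl:4])cc(Cl)c1Cl`

The moving part is the bond N5-C1, with the chlorinated ring turning against the five-membered ring. The motion is a biaryl-type turn through the plane. The ring atoms beside that bond set the terms of the motion. The neural network potential OrbMol v2 supplied both geometries and energies. Around N5-C1, C10 bears a methyl group, C2 bears a nitrogen substituent, C3 bears a chlorine and C9 bears a hydrogen.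

The forecaster first placed the acyl group on the sulfur side, where carbonyl oxygen and sulfur could attract each other, which turned the lone pair of N6 toward the aryl ring. It judged the rings to begin near a right angle, with weak conjugation across the bond, as N5 already gave its lone pair to its own ring and the acyl-imine unit. The small hydrogen H9 seemed to allow some relaxation from that full right angle. In the flat form, it saw a moderate clash as H9 passed the methyl group and a costlier contact as Cl4 pressed against N6, where size and lone-pair repulsion both counted. It still took this as the better pairing, ahead of chlorine passing the methyl group. Outward splaying on the five-membered ring, bending at C1 and N5, and buckling in both rings led it to place the barrier well below that of a crowded six-membered biaryl.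

The calculation followed one route through the turn. Going through the plane brings C10 past C9 and C2 past C3. At the top the twist about N5-C1 comes to 8°; it is about 85° at the outset and about 90° at the finish. The forecast of 78° for the twist at the start was about 7° too narrow. At the top the torsion angle C10-N5-C1-C3 comes to -178°.

The contacts along the route come next. Where C10 passes C9, the nearest approach is H7···H9 at 1.90 Å. At the top, where C2 meets C3, N6···Cl4 is down to 2.77 Å.

The geometry at the hinge completes the structural account. At the top the angle C2-N5-C1 comes to 127°; it is 120° at the outset and 121° at the finish. N5-C1 goes from 1.42 Å at the outset to 1.43 Å at the top and to 1.42 Å at the finish.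

The energy profile comes last. Barriers count from the starting form, as gas-phase electronic energy. The turn requires a climb of 34.3 kcal/mol to the saddle point. The path started from a single starting conformer. The end lies at 0.0 kcal/mol against the start, which counts as level. The potential was trained to match ωB97M-V with def2-TZVPD. On the barrier the forecaster named 14.0 kcal/mol, which is 20.3 kcal/mol too low. Only this passage was computed, not the one that brings C10 past C3.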